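The drawn reaction `C[C:6](=[O:8])[C:1](C(F)(F)F)=[C:2]=[O:4].C[C:5]#[CH:7]>>C[c:6]1[o:8][c:5](C)[cH:7][c:2](=[O:4])[c:1]1C(F)(F)F` has a trifluoromethyl group on C1 and a methyl group on C6 in the ketene, and a methyl group on C5 and a hydrogen on C7 in the alkyne. The step drawn here, read from left to right, is a [4+2] cycloaddition of an alpha-oxoketene with an alkyne to a 4H-pyran-4-one. In the ketene `C[C:6](=[O:8])[C:1](=[C:2]=[O:4])C(F)(F)F`, C1 is doubly bonded to C2 and C2 to O4, and C6 on C1 is the carbonyl carbon of an acetyl group, with O8 as its oxygen. The alkyne `[CH:7]#[C:5]C` is terminal, with C5 and C7 joined by a triple bond. Two bonds form: O8-C5 between the carbonyl oxygen and the methyl-bearing alkyne carbon, and C2-C7 between the ketene carbon and the hydrogen-bearing alkyne carbon. The product `C[c:5]1[cH:7][c:2](=[O:4])[c:1](C(F)(F)F)[c:6](C)[o:8]1` is a six-membered ring of O8, C6, C1, C2, C7 and C5, with O4 as a carbonyl oxygen on C2. In its drawing, C1-C2 and O8-C6 drop to single bonds, C6-C1 rises to a double bond, and C5-C7 is a double bond. Nothing was optimised in a solvent model: the gas-phase geometries are kept, and the energy in such a model is computed on them as they are; one level serves throughout, B3LYP-D3(BJ)/def2-SVP, and the energies are electronic; a barrier is counted from the separated molecules. This step has a barrier of 12.0 kcal/mol in the gas phase and one of 13.2 kcal/mol in a conductor-like polarizable continuum model of acetonitrile: the change of medium shifts the barrier by +1.2 kcal/mol. In the class as counted, 277 steps, the median of the shifts is +2.6 kcal/mol, and +1.4 kcal/mol to +3.3 kcal/mol is the span of eight in ten; this step belongs to those counted and lies below that span. If a further step of this class is in question, add 2.6 kcal/mol to the value in the gas phase, and the result estimates that step's barrier in the conductor-like model of acetonitrile; the margin on that is 1.2 kcal/mol, the span's greatest distance from the median; that margin is on the change of medium alone. With this step's own numbers the rule reads 12.0 kcal/mol plus 2.6 kcal/mol, or 14.6 kcal/mol; in the conductor-like model of acetonitrile the calculation finds 13.2 kcal/mol; the two lie 1.4 kcal/mol apart, outside the margin; with nothing added the gap would be 1.2 kcal/mol: on this step the rule does worse than leaving the barrier as it is. On the same geometries the more reliable ωB97M-V/def2-TZVP gives this step a gas-phase barrier of 19.1 kcal/mol.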